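`C[C:7]#[N+:8][S-:1].C[C:5](C)=[CH:2]C=O>>C[C:7]1=[N:8][S:1][C@H:2](C=O)[C:5]1(C)C`

`C[C:7]#[N+:8][S-:1].C[C:5](C)=[CH:2]c1ncco1>>C[C:7]1=[N:8][S:1][C@H:2](c2ncco2)[C:5]1(C)C`

Each of the two reactions drawn here, read from left to right, is a 1,3-dipolar cycloaddition of a nitrile sulfide to an alkene.

The single change between the two structures is the group on C2: the formyl member carries an aldehyde group there, and the oxazol-2-yl member carries an oxazole ring, joined through the ring carbon that stands between its nitrogen and its oxygen. All else in the drawings is shared. The nitrile sulfide has a methyl group on C7, a triple bond C7-N8, a positive charge on N8 and a negative charge on S1. The alkene has a double bond C5-C2; C5 bears two methyl groups, and C2 bears one hydrogen and the changed group. In both members two bonds form, C7-C5 and S1-C2. C5-C2 drops to a single bond and C7-N8 drops to a double bond. The changed group therefore sits directly on a reacting atom, C2, which gains the new bond to S1. Each product is a neutral five-membered ring of one sulfur, one nitrogen and three carbons. In that ring C7 keeps its methyl group, C5 keeps its two methyl groups, and C2 holds the aldehyde group or the oxazole ring, untouched.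

The barriers are given in electronic energy, all of them at B3LYP-D3(BJ)/def2-SVP; either member's barrier starts from the separated molecules; a gap is called only where it is larger than 1.0 kcal/mol; each structure is the one optimised in the gas phase, with the solvent model added by a single-point calculation.

For the formyl member the barrier in the gas phase is 5.8 kcal/mol, for the oxazol-2-yl member it is 7.8 kcal/mol: the two lie 2.0 kcal/mol apart, and the formyl member has the lower barrier.

In a conductor-like polarizable continuum model of toluene the barrier is 7.7 kcal/mol for the formyl member and 9.8 kcal/mol for the oxazol-2-yl member, a gap of 2.1 kcal/mol with the formyl member as the lower.

From the gas phase to the conductor-like model of toluene the formyl member's barrier moves by +1.9 kcal/mol and the oxazol-2-yl member's by +2.0 kcal/mol: the gap (the oxazol-2-yl member's barrier less the formyl member's) goes from +2.0 kcal/mol to +2.1 kcal/mol and so moves by 0.1 kcal/mol.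

Among 522 counted pairs that 364 reactions of the class form, a gap moves by 0.3 kcal/mol in the median where a barrier moves by 1.5 kcal/mol (sizes alone), and by 0.6 kcal/mol or less in eight pairs of ten; 284 of the pairs have a gap that is called in the gas phase: in the conductor-like model of toluene the order is kept in 258 of these, turned round in none and too close to call in 26; the count takes in this pair too.

As for a further pair of this class, what the gap is in the gas phase serves as the estimate in the conductor-like model of toluene, and eight of ten stay within 0.6 kcal/mol of that; a barrier by itself moves by 1.5 kcal/mol in the median, at least twice as far as a gap (0.3 kcal/mol); what is counted is what the change of medium does to a pair's gap, not the error of the continuum model.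

Worked on this pair: a move of 0.1 kcal/mol, within the allowance of 0.6 kcal/mol; and the order stands: the lower barrier is the formyl member's in the gas phase and in the conductor-like model of toluene.

How often such an estimate holds was counted on some computed cases of the class; for further cases it may hold less often.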